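Take the two structures as drawn, and look at what sits on the reacting atoms. In `O=[C:4]=[CH:1]Cl`, C4 is the central carbon, with a double bond to its oxygen and a double bond to C1. C1 carries the chlorine and one hydrogen. In `CCC[CH:6]=[O:9]`, C6 is the carbonyl carbon, carrying a three-carbon chain and one hydrogen, and O9 is its oxygen. What has to happen to reach `CCC[C@H:6]1[O:9][C:4](=O)[C@H:1]1Cl`? C1-C6 forms and C4-O9 forms. C1-C4 drops to a single bond, and C6-O9 drops to a single bond. The product is drawn with a four-membered ring of three carbons and one oxygen.

What can you reason out from these drawings alone? The forecaster reasoned that C4 should be strongly electrophilic, with the chlorine on C1 sharpening this. It reasoned that the lone pairs of O9 would make it the natural nucleophile. O9 should therefore reach C4 first and shift negative charge onto C1, and C1 should then swing toward C6 to close the ring. The forecaster expected C4-O9 to change before C1-C6. It expected no discrete intermediate with separated charges, so the two motions should merge into a single stage. The forecaster thought the aldehyde oxygen would be a weak nucleophile and that closing a four-membered ring would cost distortion, and it put a figure on the barrier from these costs. It expected a central transition state, with the carbon-oxygen bond advanced and the carbon-carbon bond only begun.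

Now turn to the calculation and walk along the path from the reactant end. What follows is electronic energy at B3LYP-D3(BJ)/def2-SVP in the gas phase wherever nothing else is named, with each barrier counted from the complex of the two partners. Throughout, the charges are IAO charges and the bond orders are of Wiberg's kind, in the IAO basis.

Where does the transition state lie? The transition state lies at 27% of the stretch of the path in which the bonds change. What is there to see at C1-C6 and C4-O9? 27% into the stretch of the path in which the bonds change, the electronic energy at B3LYP-D3(BJ)/def2-SVP in the gas phase stands at 19.0 kcal/mol above the complex of the two partners; C1-C6 is 2.35 Å long (bond order 0.25), C4-O9 is 1.78 Å long (0.43).

How high is that summit? The calculation arrives at a barrier in electronic energy above the complex of the two partners at B3LYP-D3(BJ)/def2-SVP in the gas phase that comes to 19.0 kcal/mol. Alongside it stands a barrier in electronic energy above the complex of the two partners at ωB97M-V/def2-TZVP//B3LYP-D3(BJ)/def2-SVP in the gas phase that comes to 21.3 kcal/mol. For the height of the climb, the blind forecast of 28.0 kcal/mol for the barrier in electronic energy above the complex of the two partners at B3LYP-D3(BJ)/def2-SVP in the gas phase was 9.0 kcal/mol too high. Concerning the position of the summit, the blind forecast that the transition state would be central does not hold: judged by how far the bond changes have come, the transition state is early.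

And the shape of the whole path? The forecast that the path would run in one stage holds: the path runs in one stage. On the sequence of the two new bonds, the forecast that C4-O9 would change before C1-C6 along the path has the numbers leaning its way: they put C4-O9 ahead, though not by enough on every measure for a firm call.

Now walk on past the summit toward the ring. Where do the two bonds stand close to the product end? 97% into the stretch of the path in which the bonds change, the electronic energy at B3LYP-D3(BJ)/def2-SVP in the gas phase stands at 17.2 kcal/mol below the complex of the two partners; C1-C6 is 1.59 Å long (bond order 0.93), C4-O9 is 1.39 Å long (0.99).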